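A hydroxyl group and a primary amide group sit on neighbouring carbons of the diene drawn in `C=[C:6]([C:5](N)=O)[C:9](O)=[CH2:4]>>C=[C:6]=[C:9](O)[CH2:4][C:5](N)=O`. What is called its class here: steps of two public data sets, computed anew, whose bonds form, break and change in order between the same elements and in the same pattern as this one's. The reactant is a conjugated diene with a chain of four carbons: an unlabelled terminal methylene carbon, C6, C9 and the terminal methylene carbon C4. C6 carries the amide group through its carbonyl carbon C5, and C9 carries the hydroxyl group through its oxygen. C4 bears two hydrogens and is doubly bonded to C9. The other double bond of the diene runs from C6 to the unlabelled methylene carbon, and this bond stands outside the list of bonds that change. C6 and C9 bear no hydrogen. The oxygen and the nitrogen on C5 stay bonded to it throughout, and the hydroxyl hydrogen stays on its oxygen. Both species are neutral and are isomers. Four bonds are involved. C5-C6 breaks and C5-C4 forms, so the amide group changes its carbon from C6 to C4. C9-C6 rises to a double bond and C9-C4 drops to a single bond. At the saddle point the reacting atoms C4, C5, C6 and C9 form a ring of four atoms. The product is an allene: C6 now bears two double bonds, one to C9 and one to the methylene carbon, and C9 bears the hydroxyl group at one end of that allene unit. C4 is now a methylene group between C9 and the amide carbon C5. Electronic energies in the gas phase, barriers from the minimum at the reactant end of the path; both levels on geometries from B3LYP-D3(BJ)/def2-SVP. This step's barrier is 82.0 kcal/mol at B3LYP/def2-SVP and 81.9 kcal/mol at B3LYP-D3(BJ)/def2-SVP: it moves by -0.1 kcal/mol. That move has a median of -0.4 kcal/mol in its class (808 steps computed alike) and runs from -1.4 kcal/mol to +0.4 kcal/mol in eight of ten: this step lies inside that span. Between B3LYP/def2-SVP and B3LYP-D3(BJ)/def2-SVP the class's median move is small, -0.4 kcal/mol: on a next step of this class computed alike it is the allowance that counts: 1.0 kcal/mol around the barrier at B3LYP/def2-SVP with the median added, as in eight of ten or more of these steps. This step's own sum, 81.6 kcal/mol, misses its barrier at B3LYP-D3(BJ)/def2-SVP by 0.3 kcal/mol: within the allowance; with nothing added the two barriers lie 0.1 kcal/mol apart; this step is itself among the 808 steps counted.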